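Start with the drawings: `[H]/N=[C:2](C)/[N:12]=[C:5](/C)[O:7]C>>[H]/N=[C:2](\C)[O:7]C.C[C:5]#[N:12]` is the first reaction and `C[C:3](C)([NH:4][NH:13]N)[CH3:11]>>C[C-:3](C)/[NH+:4]=[N:13]\N.[CH4:11]` is the second reaction. I read any scheme the same way, walking along the chain and asking what is attached to what, and then looking across the arrow to see what has moved. Both starting materials are open chains with methyl groups on them, and neither drawing holds a ring.

Take the first reaction. What goes in has a nitrogen at one end that carries a hydrogen and is double-bonded to C2. C2 also carries a methyl group and a single bond to N12. N12 is double-bonded to C5, and C5 carries another methyl group and O7, the oxygen of a methoxy group. Across the arrow, the methoxy group has changed carbons. C2-O7 forms. C2-N12 breaks. C5-O7 breaks. C5-N12 is drawn double on the left of the arrow and triple on the right. What stands at the end that was absent at the start is acetonitrile, with C5 and N12 joined by that triple bond, and a C2 that bears the methoxy group, its methyl group and its double bond to the nitrogen with the hydrogen. The hydrogens sit on the methyl groups and on that end nitrogen. None of the named atoms is a hydrogen, and every hydrogen stays on the atom that carries it at the start. At the transition state, C2, N12, C5 and O7 make up a ring of four atoms.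

The level is ωB97M-V/def2-TZVP on geometries from B3LYP-D3(BJ)/def2-SVP in the gas phase throughout; each barrier is counted from the minimum at the reactant end of the path. Zero-point and thermal terms come from a frequency calculation at B3LYP-D3(BJ)/def2-SVP, at 298.15 K. From electronic energy to free energy, the first reaction's barrier in kcal/mol reads 67.6 (electronic energy), 64.7 (zero-point energy added), 64.7 (enthalpy), 65.2 (free energy, harmonic, 1 atm), 65.0 (free energy, low modes after Grimme, 1 M).

The second reaction starts from a tert-butyl group: C3 with three methyl groups, one of them C11. C3 sits on N4, N4 carries a hydrogen and is joined to N13, and N13 carries H13 and an amino group. The drawing holds three nitrogens in a row. Hydrogens sit on the methyl groups, on N4, on N13 and on the amino group, and H13 is the one on N13. Across the arrow, a methyl carbon and a hydrogen have met. C3-C11 breaks. N13-H13 breaks. C11-H13 forms, and that carbon leaves as methane. Between C11 and H13 in the starting drawing lie C3, N4 and N13. What remains is drawn with a minus charge on C3, a plus charge on N4 and a double bond inside the nitrogen chain. C3 keeps its two other methyl groups, N4 keeps its hydrogen, and the amino group stays at the end of the chain.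

From electronic energy to free energy, the second reaction's barrier in kcal/mol reads 71.0 (electronic energy), 65.9 (zero-point energy added), 66.2 (enthalpy), 65.5 (free energy, harmonic, 1 atm), 65.4 (free energy, low modes after Grimme, 1 M). From 1 atm to 1 M neither free-energy barrier moves: in each reaction one species becomes one saddle point. The low modes' treatment after Grimme moves the first reaction's barrier by -0.2 and the second's by -0.1 kcal/mol in the last step, apart from the standard state.

Back to the two drawings. In each, one bond forms and two break, and in each the bond that forms joins atoms that stand apart at the start. Each drawing has methyl groups on carbon and a hydrogen on nitrogen. The atoms on the chains differ: the first reaction has an oxygen and two nitrogens, the second reaction three nitrogens and no oxygen. The right-hand side of the first reaction is drawn neutral throughout, and the right-hand side of the second reaction carries a plus and a minus. What travels differs as well: a methoxy group in the first reaction, a hydrogen on its way to a methyl carbon in the second reaction.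

With the methoxy group's move and the meeting of methyl carbon and hydrogen side by side, one or more of the bonds that form or break in the second reaction end at a hydrogen atom, in the first reaction none does; both start from one molecule and end as more than one; the two are paired because their electronic barriers lie within 5.0 kcal/mol, their heavy atoms within three, they share no molecule and are not of one class. In electronic energy the second reaction's barrier is the higher by 3.4 kcal/mol; in free energy (low modes after Grimme, 1 M) the two lie within 1.0 kcal/mol of each other: the gap has closed to within that mark. Zero-point energy changes the first reaction's barrier less the second's by +2.2, the step to enthalpy by -0.3, the step to free energy by +1.2 and the last step by -0.1 kcal/mol: +3.0 kcal/mol in all, from -3.4 kcal/mol in electronic energy to -0.4 kcal/mol in free energy (low modes after Grimme, 1 M); a plus raises the first reaction's barrier against the second's. No other step moves the gap as far as zero-point energy does; among pairs of this kind (a hydrogen at the changing bonds in one reaction alone; both from one molecule to more than one) chosen as this one is, computed alike, in which one step leads at all, it is that step in 81 of every 100. Adding zero-point energy moves the second reaction's barrier by -5.1 and the first reaction's by -2.9 kcal/mol: the second reaction's step is the lower. In the second reaction, N13-H13 breaks on the middle nitrogen of the nitrogen chain, between N4 and the amino group. The drawings show ten bonds to hydrogen at the start of the first reaction and thirteen at the start of the second. The first reaction has ten modes above 2,500 cm-1 in the reactant and ten at the saddle point; the second has thirteen and twelve; in both the first count equals the number of bonds to hydrogen atoms; in the second reaction one bond to hydrogen breaks, N13-H13, and one such mode is missing at the saddle point; in the first reaction none breaks and none is missing. Of the two zero-point steps the modes above 2,500 cm-1 give +0.2 in the first reaction and -4.9 kcal/mol in the second, the lower in the second reaction; all other modes together give -3.1 in the first and -0.2 kcal/mol in the second. As in 82 of 100 pairs of this kind, the reaction with a hydrogen among the atoms whose bonds form or break has the lower zero-point step; this share is counted over all pairs of the kind, and asks only which zero-point step is the lower. The modes above 2,500 cm-1 are the stretches of the bonds to hydrogen; in the second reaction the hydrogen whose bond breaks has no such stretch at the saddle point, and that stretch's zero-point energy comes off the barrier; the modes above 2,500 cm-1 put 5.1 kcal/mol between the two zero-point steps, and all other modes together close 2.9 kcal/mol of that gap again.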